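`C/[CH:1]=[CH:7]/N.[H]/N=[CH:2]/[NH2:9]`

You have a methyl group on C1 and an amino group on C7, the two ends of a carbon-carbon double bond, and on the other molecule C2 carries N9 as its amino group along with a doubly bonded imine nitrogen: `C/[CH:1]=[CH:7]/N.[H]/N=[CH:2]/[NH2:9]>>[H]/N=[CH:2]/[CH:1](C)[CH:7](N)[NH2:9]`. The bonds that change in this step: a carbon-carbon bond forms, a carbon-nitrogen bond forms, a carbon-nitrogen bond breaks and a carbon-carbon double bond becomes a single bond; the members of its class, steps that start from two molecules, drawn from a public data set and recomputed here, share this pattern. The sorting looks at the changing bonds and at which of them share an atom, at nothing beyond in the molecules; the members hold up to 10 non-hydrogen atoms. What, then, is each molecule? One is a three-carbon chain with a double bond, carrying that amino group, and C1 and C7 have one hydrogen each. The other is formamidine, with one hydrogen on C2, two on N9 and one on the imine nitrogen. Which bonds change? C1-C2 forms and C7-N9 forms. N9-C2 breaks, and C7-C1 drops to a single bond. Where do the reacting atoms meet? At the saddle point C1, C2, N9 and C7 form a ring of four atoms. And what is new in the product? You find two new bonds there: C2 is bonded to C1 in place of N9, and C7 bears two amino groups, N9 being the new one, while C1 now bears C2 beside its methyl group. The geometries come from B3LYP-D3(BJ)/def2-SVP; the barriers, electronic energies in the gas phase, count from the separated molecules. 49.6 kcal/mol at B3LYP-D3(BJ)/def2-SVP, 51.9 kcal/mol at ωB97M-V/def2-TZVP: this step's barrier moves by +2.3 kcal/mol between the two. Over 217 steps of the class, computed alike, that change has a median of +3.7 kcal/mol; its middle eight tenths run from +2.1 kcal/mol to +5.5 kcal/mol: this step lies inside that span. Take the barrier at B3LYP-D3(BJ)/def2-SVP of a next step computed alike and add the median of its class; the barrier at ωB97M-V/def2-TZVP should lie within 1.8 kcal/mol of that: in the class itself that held for eight of ten or more of the steps. Taken as it is, this step's barrier at B3LYP-D3(BJ)/def2-SVP misses the one at ωB97M-V/def2-TZVP by 2.3 kcal/mol; adding the median gives 53.3 kcal/mol and leaves 1.4 kcal/mol: within the allowance. This step is itself among the 217 steps counted.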